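Look at the two molecules before anything else. The diene is `N#C[c:8]1[cH:3][cH:6]o[cH:2]1`, a five-membered ring with one oxygen. The oxygen is flanked by C2 and C6, and the cyano group stands on C8, the neighbour of C2. The partner is `C[C:4]([N+](=O)[O-])=[CH2:7]`. Its C4 carries both the nitro group and a methyl group, and C7 is a plain methylene end.

Which bonds can form? The ring ends C2 and C6 each take one alkene carbon. On the meta paths C6-C7 forms and C2-C4 forms, as in `N#C[c:8]1[cH:3][cH:6]o[cH:2]1.C[C:4]([N+](=O)[O-])=[CH2:7]>>C[C@@:4]1([N+](=O)[O-])[C@H:2]2O[C@H:6]([CH:3]=[C:8]2C#N)[CH2:7]1`. On the para paths C6-C4 forms and C2-C7 forms, as in `N#C[c:8]1[cH:3][cH:6]o[cH:2]1.C[C:4]([N+](=O)[O-])=[CH2:7]>>C[C@:4]1([N+](=O)[O-])[C@@H:6]2O[C@@H:2]([C:8](C#N)=[CH:3]2)[CH2:7]1`. Each pairing comes as an endo and an exo path, which gives four paths from the same two molecules. In every one the reacting atoms form a ring of six atoms at the transition state.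

What would you say from the structures alone? The forecaster reasoned that the nitro group should make C7 the carbon of the alkene that bonds most readily. It thought that the cyano group on C8 would weaken its neighbour C2 as a partner, and that C6 would be left as the readier ring end. The forecaster expected that pairing C6 with C7 would give the meta paths the smaller barriers. Within each pairing it expected the endo barrier to lie a little under the exo one, with a gap that should be smaller than the regiochemical gap.

Now to energies, and you need the convention: energies are given in electronic energy at ωB97M-V/def2-TZVP//B3LYP-D3(BJ)/def2-SVP in the gas phase, unless something else is named, and a barrier is counted from the separated molecules. The ranking: the blind forecast that the barriers would rise in the order the endo meta path, the exo meta path, the endo para path and the exo para path stays open: the calculation does not settle it: in rising order of the barrier in electronic energy above the separated molecules at ωB97M-V/def2-TZVP//B3LYP-D3(BJ)/def2-SVP in the gas phase: the endo para path, 19.8 kcal/mol, and the exo para path, 20.6 kcal/mol, and the endo meta path, 20.8 kcal/mol, and the exo meta path, 20.8 kcal/mol, about the same.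

How far have the new bonds come at each saddle point? A word on the measure: bond orders are Wiberg bond orders in the IAO basis and charges are IAO charges, at B3LYP-D3(BJ)/def2-SVP. On endo meta, C6-C7 has made 54% of its change in bond order at the transition state of the endo meta path, and C2-C4 has made 33% of its change in bond order. On exo meta, C6-C7 has made 53% of its change in bond order at the transition state of the exo meta path, and C2-C4 has made 36% of its change in bond order. Turn to endo para, where C6-C4 has made 25% of its change in bond order at the transition state of the endo para path, and C2-C7 has made 59% of its change in bond order. On the sequence there, C2-C7 is further along than C6-C4 at the transition state of the endo para path. Exo para is next: C6-C4 has made 26% of its change in bond order at the transition state of the exo para path, and C2-C7 has made 59% of its change in bond order. Again, C2-C7 is further along than C6-C4 at the transition state of the exo para path. As for the place of the saddle points along the way, the transition state is central in all four paths.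

Where does the charge sit on the alkene carbons? The endo meta saddle point has C7 with a charge of -0.27 e at the transition state of the endo meta path and C4 with a charge of 0.02 e. The endo para saddle point has C7 with a charge of -0.26 e at the transition state of the endo para path and C4 with a charge of 0.02 e.

What lies at the end of each path? Endo meta comes to a reaction energy of -14.6 kcal/mol in electronic energy between the separate, relaxed molecules of the two sides at ωB97M-V/def2-TZVP//B3LYP-D3(BJ)/def2-SVP in the gas phase on the endo meta path. Endo para comes to a reaction energy of -15.7 kcal/mol in electronic energy between the separate, relaxed molecules of the two sides at ωB97M-V/def2-TZVP//B3LYP-D3(BJ)/def2-SVP in the gas phase on the endo para path.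

How wide is the whole field of barriers? The four paths span a range of 1.0 kcal/mol between the lowest and the highest value of the barrier in electronic energy above the separated molecules at ωB97M-V/def2-TZVP//B3LYP-D3(BJ)/def2-SVP in the gas phase in the series. For the two para paths, the barrier in electronic energy above the separated molecules at ωB97M-V/def2-TZVP//B3LYP-D3(BJ)/def2-SVP in the gas phase of the exo para path and that of the endo para path lie 0.8 kcal/mol apart, which counts as about the same. The calculation leaves you with this: the endo para path and the exo para path lie too close to name a winner.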